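`CCS[C@:5]1([F:2])[CH-]C(F)=CC=C1[N+](=O)[O-]`

Let us begin with C5 in the anion on the left. It carries two substituents, the fluorine F2 and the ethylthio group, attached through sulfur. One ring neighbour of C5 bears the nitro group. The other ring neighbour holds one hydrogen and the formal negative charge, and the next ring carbon along carries a second fluorine. The ring has six members and, as drawn, two ring double bonds. We write the whole change on the board: `CCS[C@:5]1([F:2])[CH-]C(F)=CC=C1[N+](=O)[O-]>>CCS[c:5]1cc(F)ccc1[N+](=O)[O-].[F-:2]`. One bond breaks, C5-F2, and the ring on the right keeps its ethylthio group, its nitro group and its second fluorine, with fluoride as a separate ion.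

As drawn, from left to right, this step is an elimination step of a nucleophilic aromatic substitution (the halide leaves the sigma complex).

Here is what one would expect from the structures alone. The forecaster reasoned that the negative charge would be spread around the ring and onto the nitro oxygens. It judged that such a comfortable intermediate would feel less urgency to give up fluoride, and that this would raise the barrier somewhat. The strong carbon-fluorine bond should count against the loss of fluoride. The forecaster expected that cost to be offset by charge already flowing toward that carbon and by the medium's hold on the departing anion. The forecaster thought the step would run clearly downhill, but it expected a bare halide to gain less than the loss of the nitro-stabilised anion would otherwise imply.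

Now we put energies on the board. The level is ωB97M-V/def2-TZVP//B3LYP-D3(BJ)/ma-def2-SVP (with p functions on hydrogen) in a conductor-like polarizable continuum model of dimethyl sulfoxide, the energies are given in electronic energy and a barrier is counted from the reactant at its lowest located minimum, unless something else is named; the geometries were optimised in that medium too. The loss of fluoride faces a barrier that comes to 3.9 kcal/mol in electronic energy above the reactant at its lowest located minimum at ωB97M-V/def2-TZVP//B3LYP-D3(BJ)/ma-def2-SVP (with p functions on hydrogen) in a conductor-like polarizable continuum model of dimethyl sulfoxide. The blind forecast of 8.0 kcal/mol for the barrier in electronic energy above the reactant at its lowest located minimum at ωB97M-V/def2-TZVP//B3LYP-D3(BJ)/ma-def2-SVP (with p functions on hydrogen) in a conductor-like polarizable continuum model of dimethyl sulfoxide came out 4.1 kcal/mol too high.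

That bare electronic figure is our starting point, and we now walk through the other kinds of energy one at a time. Zero-point energy comes next, and here we have a barrier that comes to 3.4 kcal/mol in electronic energy with zero-point energy above the reactant at its lowest located minimum at ωB97M-V/def2-TZVP//B3LYP-D3(BJ)/ma-def2-SVP (with p functions on hydrogen) in a conductor-like polarizable continuum model of dimethyl sulfoxide. Moving on to enthalpy, we write down a barrier that comes to 3.2 kcal/mol in enthalpy above the reactant at its lowest located minimum at ωB97M-V/def2-TZVP//B3LYP-D3(BJ)/ma-def2-SVP (with p functions on hydrogen) in a conductor-like polarizable continuum model of dimethyl sulfoxide. The free energy of activation is the difference in free energy between the saddle point and the reactant, the quantity that a rate expression takes. The harmonic treatment gives a barrier that comes to 3.3 kcal/mol in free energy (harmonic, 1 atm) above the reactant at its lowest located minimum at ωB97M-V/def2-TZVP//B3LYP-D3(BJ)/ma-def2-SVP (with p functions on hydrogen) in a conductor-like polarizable continuum model of dimethyl sulfoxide. With the low modes treated after Grimme, we have a barrier that comes to 3.3 kcal/mol in free energy (low modes after Grimme, 1 atm) above the reactant at its lowest located minimum at ωB97M-V/def2-TZVP//B3LYP-D3(BJ)/ma-def2-SVP (with p functions on hydrogen) in a conductor-like polarizable continuum model of dimethyl sulfoxide. Changing the standard state, we arrive at a barrier that comes to 3.3 kcal/mol in free energy (harmonic, 1 M) above the reactant at its lowest located minimum at ωB97M-V/def2-TZVP//B3LYP-D3(BJ)/ma-def2-SVP (with p functions on hydrogen) in a conductor-like polarizable continuum model of dimethyl sulfoxide. The low-mode treatment at that standard state gives a barrier that comes to 3.3 kcal/mol in free energy (low modes after Grimme, 1 M) above the reactant at its lowest located minimum at ωB97M-V/def2-TZVP//B3LYP-D3(BJ)/ma-def2-SVP (with p functions on hydrogen) in a conductor-like polarizable continuum model of dimethyl sulfoxide. Going from electronic energy to free energy (harmonic, 1 atm) at B3LYP-D3(BJ)/ma-def2-SVP (with p functions on hydrogen) in a conductor-like polarizable continuum model of dimethyl sulfoxide moves the barrier, counted from the reactant at its lowest located minimum, by 0.6 kcal/mol: the two values count as about the same.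

Let us turn to the method itself and keep the geometries as they are. Level after level on the same structures (the saddle point and the minima on both sides, from B3LYP-D3(BJ)/ma-def2-SVP (with p functions on hydrogen)), the barrier in electronic energy above the reactant at its lowest located minimum in a conductor-like polarizable continuum model of dimethyl sulfoxide reads 2.4 kcal/mol at B3LYP-D3(BJ)/ma-def2-SVP (with p functions on hydrogen), 2.4 kcal/mol at B3LYP-D3(BJ)/def2-TZVP, 5.7 kcal/mol at M06-2X/def2-TZVP, 3.8 kcal/mol at PBE0-D3(BJ)/def2-TZVP and 3.9 kcal/mol at ωB97M-V/def2-TZVP.

Where does the step lead? The geometry level returns a reaction energy that comes to -17.5 kcal/mol in electronic energy between the minima at the two ends of the path at B3LYP-D3(BJ)/ma-def2-SVP (with p functions on hydrogen) in a conductor-like polarizable continuum model of dimethyl sulfoxide. The step delivers a reaction energy that comes to -9.1 kcal/mol in electronic energy between the minima at the two ends of the path at ωB97M-V/def2-TZVP//B3LYP-D3(BJ)/ma-def2-SVP (with p functions on hydrogen) in a conductor-like polarizable continuum model of dimethyl sulfoxide. Pulling the products apart leaves a reaction energy that comes to -5.8 kcal/mol in electronic energy between the separate, relaxed molecules of the two sides at ωB97M-V/def2-TZVP//B3LYP-D3(BJ)/ma-def2-SVP (with p functions on hydrogen) in a conductor-like polarizable continuum model of dimethyl sulfoxide. The blind forecast of -10.0 kcal/mol for the reaction energy in electronic energy between the separate, relaxed molecules of the two sides at ωB97M-V/def2-TZVP//B3LYP-D3(BJ)/ma-def2-SVP (with p functions on hydrogen) in a conductor-like polarizable continuum model of dimethyl sulfoxide came out 4.2 kcal/mol too low.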